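`C[C:3](C)=[S+:1][O-:8].CC[C:2](C(=O)OC)=[CH2:9]`

What actually happens in this step, atom by atom?

Start with what sits at the atoms that react: two methyl groups on C3, an ethyl group and a methoxycarbonyl group on C2, and two hydrogens on C9, as the drawing shows: `C[C:3](C)=[S+:1][O-:8].CC[C:2](C(=O)OC)=[CH2:9]>>CC[C@@:2]1(C(=O)OC)[C:3](C)(C)[S:1][O:8][CH2:9]1`.

The step drawn here, read from left to right, is a 1,3-dipolar cycloaddition of a sulfine (a thiocarbonyl oxide) to an alkene.

Two molecules stand on the left. In the sulfine, C3 is doubly bonded to S1; S1 carries a formal positive charge and is joined to O8, which carries a formal negative charge. The alkene has C9 as its methylene end, doubly bonded to C2.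

One molecule stands on the right, uncharged as drawn, with a five-membered ring of C2, C3, S1, O8 and C9. Two bonds are new there. C3-C2 forms between the sulfine's carbon and the inner carbon of the alkene. O8-C9 forms between the sulfine's oxygen and the methylene end. C3-S1 drops to a single bond, and C2-C9 drops to a single bond.

In the product, C2 has four carbon neighbours and is drawn with one defined configuration. Its ethyl and ester groups stand outside the ring. C3 has three carbon neighbours and S1.

By reaction energy is meant the difference between the separate, relaxed molecules of the two sides; electronic energies in the gas phase are used throughout; both levels are run on one set of geometries, from B3LYP-D3(BJ)/def2-SVP.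

At B3LYP-D3(BJ)/def2-SVP this step's reaction energy is -33.8 kcal/mol; at B3LYP-D3(BJ)/def2-TZVP it is -15.5 kcal/mol; the shift is +18.3 kcal/mol.

Among the 512 steps counted for this class, the shift has its median at +18.3 kcal/mol; +17.3 kcal/mol to +19.8 kcal/mol holds eight of ten; this step is among those counted and lies inside that span.

As to a further step of the class, the reaction energy at B3LYP-D3(BJ)/def2-TZVP is estimated as the one at B3LYP-D3(BJ)/def2-SVP plus 18.3 kcal/mol, with a margin of 1.5 kcal/mol, as far as that span reaches from the median; the margin tells how well the one level can stand in for the other in this class, not how accurate either is.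

On this step -33.8 kcal/mol plus 18.3 kcal/mol gives -15.5 kcal/mol, which is the value computed at B3LYP-D3(BJ)/def2-TZVP to the tenth. On the same geometries the more reliable ωB97M-V/def2-TZVP gives this step a reaction energy of -27.2 kcal/mol.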